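Which bonds have to be made and broken in this step, `C1CC1[c:12]1[cH:1][cH:4][c:13]([O:11][CH2:3][CH:2]=[CH2:9])[cH:6][cH:5]1>>C1CC1[C:12]1=[CH:1][C@@H:4]([CH2:9][CH:2]=[CH2:3])[C:13](=[O:11])[CH:6]=[CH:5]1`? You need C4-C9 to form and O11-C3 to break. As drawn, from left to right, this step is a Claisen-type [3,3]-sigmatropic rearrangement of an allyl vinyl or allyl aryl ether, sulfide or amine.

What are you looking at on the left? An ether: O11 joins C13 of a benzene ring to an allyl chain. C3 is the methylene carbon on that oxygen, C2 is the middle carbon, and C9 is the methylene end of the chain's double bond. A cyclopropyl group sits on C12, the ring carbon opposite C13. C4 is a ring carbon next to C13 and carries one hydrogen.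

And on the right? A cyclohexadienone. C13-O11 rises to a double bond, which makes C13 a ketone carbon. C4 keeps its hydrogen and now bears the allyl chain through C9, and it is a stereocentre as drawn. In that chain, C3-C2 rises to a double bond and C2-C9 drops to a single bond, leaving C3 as the methylene end. In the ring, you see C4-C13 and C4-C1 drop to single bonds, while C1-C12 and C5-C6 rise to double bonds.

The zero of every barrier is the reactant at its lowest located minimum; the structures are the gas-phase ones throughout, and a solvent model is laid on them in single-point calculations; the level is B3LYP-D3(BJ)/def2-SVP throughout, and the kind of energy is electronic. The barrier of this step is 34.0 kcal/mol in the gas phase, 32.3 kcal/mol in a conductor-like polarizable continuum model of acetonitrile, a shift of -1.7 kcal/mol with the change of medium. With 2,229 steps of this class counted, the median shift of the barrier is -1.2 kcal/mol; eight of ten lie between -2.1 kcal/mol and -0.2 kcal/mol; this step belongs to those counted and lies within that span. Turning to a further step of this class, the class's rule gives that step's barrier in the conductor-like model of acetonitrile as the one in the gas phase less 1.2 kcal/mol; the margin that goes with the estimate is 1.0 kcal/mol (so far does the span reach from its median); that margin is on the change of medium alone; at 1.0 kcal/mol the margin is over half of the median's 1.2 kcal/mol: the rule says which way the barrier shifts rather than how far. Taking this step as the case, 34.0 kcal/mol less 1.2 kcal/mol is 32.8 kcal/mol; computed in the conductor-like model of acetonitrile, the barrier is 32.3 kcal/mol; the gap, 0.5 kcal/mol, lies inside the margin; the barrier in the gas phase, left as it is, lies 1.7 kcal/mol from the value computed in the conductor-like model of acetonitrile.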